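Question: what does the step `C[C:9](C)=[N+:3](c1ccccc1Cl)[BH3-:8]>>C[CH:9](C)[N:3](c1ccccc1Cl)[BH2:8]` do to its atoms, and what barrier does it carry? The answer starts with the bonds: H8-C9 forms and B8-H8 breaks. The step drawn here, read from left to right, is a hydride shift from boron to carbon in the Lewis adduct of a borane and an imine. The step starts from the Lewis adduct of the borane and the imine, and the B-N bond stays; the saddle point and the path are computed here for that adduct alone, in the gas phase. In the reactant, B8 carries three hydrogens, H8 among them, and a formal negative charge, and it is bonded to N3. N3 carries a formal positive charge and three substituents: B8, C9 by a double bond, and a benzene ring. That ring bears a chlorine on the carbon next to the one attached to N3. C9, the other end of the double bond, carries two methyl groups and no hydrogen. H8 moves from B8 to C9, two atoms each bonded to N3 and not to each other. C9-N3 drops to a single bond in the same step. In the product `[BH2:8][N:3](c1ccccc1Cl)[CH:9](C)C`, C9 bears the former H8, the two methyl groups and N3, B8 bears two hydrogens, and both formal charges are gone. Geometries from B3LYP-D3(BJ)/def2-SVP; on them electronic energies in the gas phase, barriers from the reactant at its lowest located minimum. +0.2 kcal/mol: by so much this step's barrier moves from B3LYP-D3(BJ)/def2-SVP, 25.1 kcal/mol, to ωB97M-V/def2-TZVP, 25.3 kcal/mol. In its class the 108 steps computed alike have a median move of -0.6 kcal/mol; eight of ten moves range from -1.8 kcal/mol to +0.3 kcal/mol: this step lies inside that span. The allowance is larger than the size of the class's median move, -0.6 kcal/mol, and carries more weight; take the barrier at B3LYP-D3(BJ)/def2-SVP of a next step computed alike and add the median of its class; the barrier at ωB97M-V/def2-TZVP should lie within 1.2 kcal/mol of that: in eight of ten cases or more a counted step stayed within the allowance. With no median added, this step's two barriers, 25.1 kcal/mol and 25.3 kcal/mol, are 0.2 kcal/mol apart; the median puts the sum at 24.5 kcal/mol, a distance of 0.8 kcal/mol: within the allowance; here the barrier at B3LYP-D3(BJ)/def2-SVP taken as it is lies nearer than the sum. This step is one of the 108 steps counted.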